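Which bonds have to be made and broken in `C=C/[CH:7]=[N+:2](/C)[O-:4].C[C:8](CO)=[CH2:3]>>C=C[C@H:7]1[N:2](C)[O:4][CH2:3][C@:8]1(C)CO`? Two bonds form, C7-C8 and O4-C3. As drawn, no bond is lost outright: C7-N2 drops to a single bond, and C8-C3 drops to a single bond. C7 carries a vinyl group, N2 a methyl group, and C8 a methyl and a hydroxymethyl group, while C3 is a methylene end. The product has a ring of five atoms: C7, N2, O4, C3 and C8.

The step drawn here, read from left to right, is a 1,3-dipolar cycloaddition of a nitrone to an alkene.

What has to be known next is where the numbers come from. The saddle point and the minima on both sides were optimised at B3LYP-D3(BJ)/def2-SVP in the gas phase, and every other level named here is a single point on those geometries. At that saddle point the reacting atoms form a ring of five atoms, and its shape is exo. How high is the barrier at the level of the geometries? What do the other levels give for this same saddle point, and what for the reaction energy? How far does each barrier lie from the one at the geometries' own level?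

Any energy needs its terms stated: unless the sentence names something else, read every energy as electronic energy at B3LYP-D3(BJ)/def2-SVP in the gas phase and every barrier as measured from the separated molecules. The level that located the saddle point yields a barrier of 14.2 kcal/mol above the separated molecules, in electronic energy at B3LYP-D3(BJ)/def2-SVP in the gas phase.

A sceptic asks for a second level on those geometries. The single point there yields a barrier of 17.4 kcal/mol above the separated molecules, in electronic energy at M06-2X/6-311+G(d,p)//B3LYP-D3(BJ)/def2-SVP in the gas phase. Keeping that basis set and taking another functional, the calculation arrives at a barrier of 19.3 kcal/mol above the separated molecules, in electronic energy at ωB97X-D/6-311+G(d,p)//B3LYP-D3(BJ)/def2-SVP in the gas phase. The remaining level has a barrier of 18.9 kcal/mol above the separated molecules, in electronic energy at ωB97M-V/def2-TZVP//B3LYP-D3(BJ)/def2-SVP in the gas phase.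

Now the reaction energies, a separate question. The geometries' own level has a reaction energy that comes to -20.6 kcal/mol between the separate, relaxed molecules of the two sides, in electronic energy at B3LYP-D3(BJ)/def2-SVP in the gas phase. The second level brings a reaction energy that comes to -27.4 kcal/mol between the separate, relaxed molecules of the two sides, in electronic energy at M06-2X/6-311+G(d,p)//B3LYP-D3(BJ)/def2-SVP in the gas phase. The third has a reaction energy that comes to -24.5 kcal/mol between the separate, relaxed molecules of the two sides, in electronic energy at ωB97X-D/6-311+G(d,p)//B3LYP-D3(BJ)/def2-SVP in the gas phase. The fourth brings a reaction energy that comes to -26.9 kcal/mol between the separate, relaxed molecules of the two sides, in electronic energy at ωB97M-V/def2-TZVP//B3LYP-D3(BJ)/def2-SVP in the gas phase.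

What remains is the size of each shift in the barrier, taken in the same order. For the second level, going from B3LYP-D3(BJ)/def2-SVP to M06-2X/6-311+G(d,p)//B3LYP-D3(BJ)/def2-SVP, in electronic energy in the gas phase, raises the barrier, counted from the separated molecules, by 3.2 kcal/mol. For the third, going from B3LYP-D3(BJ)/def2-SVP to ωB97X-D/6-311+G(d,p)//B3LYP-D3(BJ)/def2-SVP, in electronic energy in the gas phase, raises the barrier, counted from the separated molecules, by 5.1 kcal/mol. For the fourth, going from B3LYP-D3(BJ)/def2-SVP to ωB97M-V/def2-TZVP//B3LYP-D3(BJ)/def2-SVP, in electronic energy in the gas phase, raises the barrier, counted from the separated molecules, by 4.7 kcal/mol.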